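`COC(OC)[C@@H]1C[C@@H:8]2[CH:6]=[CH:9][C@H:7]1[N:4]=[N:1]2`

Two bonds have to break, C8-N1 and N4-C7, and no bond between atoms that start apart has to form; the other changes are shifts of bond order among atoms already joined. The step as drawn runs `COC(OC)[C@@H]1C[C@@H:8]2[CH:6]=[CH:9][C@H:7]1[N:4]=[N:1]2>>COC(OC)[C@@H]1C[CH:8]=[CH:6][CH:9]=[CH:7]1.[N:1]#[N:4]`. The step drawn here, read from left to right, is a retro-Diels-Alder loss of dinitrogen from the bicyclic adduct of an azine and an alkene. The reactant has two bridgehead carbons, C8 and C7, joined by three bridges of two atoms each. One bridge is N1-N4, drawn as a double bond between two nitrogen atoms, with N1 on C8 and N4 on C7. A second is C9-C6, drawn as a carbon-carbon double bond, with C6 on C8 and C9 on C7. The third is a saturated two-carbon bridge: a methylene group on C8 and, on C7, a ring carbon that bears the dimethoxymethyl group. In the drawn products C8-C6 and C7-C9 rise to double bonds, C9-C6 drops to a single bond, and N1-N4 becomes the triple bond of dinitrogen. The carbon product `COC(OC)[C@H]1C=CC=CC1` is a six-membered ring with two double bonds, and dinitrogen `N#N` leaves as a separate molecule. Two matters stay open: the position of the transition state and the order in which the two bonds give way.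

For the path that comes next, by bond order is meant the Wiberg bond order in the IAO basis. Throughout, read every energy as electronic energy at B3LYP-D3(BJ)/def2-SVP in the gas phase unless the sentence names something else, and every barrier as measured from the minimum at the reactant end of the path. The atoms to watch are C8 and N1 on one side and N4 and C7 on the other. The point at 1% of the stretch of the path in which the bonds change has an electronic energy at B3LYP-D3(BJ)/def2-SVP in the gas phase of 1.2 kcal/mol above the minimum at the reactant end of the path, with 1.57 Å for C8-N1 (bond order 0.88), 1.58 Å for N4-C7 (0.87). Where does the transition state lie? The transition state comes at 25% of the stretch of the path in which the bonds change. The climb to that saddle point comes out as a barrier of 6.7 kcal/mol in electronic energy above the minimum at the reactant end of the path at B3LYP-D3(BJ)/def2-SVP in the gas phase. A second value for the climb, placed beside it, is a barrier of 10.2 kcal/mol in electronic energy above the minimum at the reactant end of the path at ωB97M-V/def2-TZVP//B3LYP-D3(BJ)/def2-SVP in the gas phase. How do C8-N1 and N4-C7 stand against each other at that saddle point? At the transition state, C8-N1 and N4-C7 are about equally far along. For the position of the transition state as a whole, judged by how far the bond changes have come at the transition state, 36% on average (under 40% early, over 60% late), the transition state is early; the per cent of the stretch says where it lies on the way, which is another measure. Do C8-N1 and N4-C7 change together or one after the other? Along the path C8-N1 and N4-C7 change together. Bond by bond, C8-N1 has made half of its change by 34% of the stretch of the path in which the bonds change, and N4-C7 has made half of its change by 34% of that stretch. Along the path the bonds change in one stage. Attention returns to C8-N1 and N4-C7. The point at 99% of the stretch of the path in which the bonds change has an electronic energy at B3LYP-D3(BJ)/def2-SVP in the gas phase of 24.1 kcal/mol below the minimum at the reactant end of the path, with 2.56 Å for C8-N1 (bond order 0.05), 2.49 Å for N4-C7 (0.05). From the point at 99% of that stretch the energy has 12.2 kcal/mol yet to fall to the minimum at the product end of the path. The calculation gives a reaction energy in electronic energy between the minima at the two ends of the path at B3LYP-D3(BJ)/def2-SVP in the gas phase that comes to -36.3 kcal/mol.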